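How much does the computed barrier of this step depend on the kind of calculation behind it: `CC(=O)[N-:7]/[N+:3](C)=[N:2]/C.C[C:5](CC#N)=[CH2:8]>>CC(=O)[N:7]1[N:3](C)[N:2](C)[C@:5](C)(CC#N)[CH2:8]1`?

The step drawn here, read from left to right, is a 1,3-dipolar cycloaddition of an azimine to an alkene.

Two bonds have to be made, N2-C5 and N7-C8, and none is broken outright. N2-N3 drops to a single bond, and C5-C8 drops to a single bond. N3-N7 is drawn as a single bond on both sides of the arrow.

Start with the azimine `C/[N:2]=[N+:3](\C)[N-:7]C(C)=O`, a chain of three nitrogen atoms. N7 at one end carries the formal negative charge and an acetyl group. N3 in the middle carries the formal positive charge and a methyl group. N2 at the other end carries a methyl group and is joined to N3 by the double bond.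

The alkene `[CH2:8]=[C:5](C)CC#N` has two different ends. C8 is a methylene end, with two hydrogens on it. C5 bears a methyl group and a cyanomethyl group, and the cyano group stays as drawn throughout the step. The new bonds pair the ends of the two molecules: N2, with its methyl group, meets C5, and N7, with its acetyl group, meets C8. At the saddle point the reacting atoms form a ring of five atoms, and its shape is exo.

The product `CC(=O)[N:7]1[CH2:8][C@@:5](C)(CC#N)[N:2](C)[N:3]1C` is neutral as drawn, and what is new in it is a five-membered ring of three nitrogen atoms in a row and two carbons. C5 now bears four different groups and is drawn with one configuration.

Geometries from B3LYP-D3(BJ)/def2-SVP; on them electronic energies in the gas phase, barriers from the complex of the two partners. Counted from the separated molecules this step's barrier at B3LYP-D3(BJ)/def2-SVP is 1.3 kcal/mol: the two first bind to a complex 13.2 kcal/mol below them, and it is from that complex that the climb to the saddle point starts; so the barriers here count from it. One caution: in a basis of this size each partner borrows the other's basis functions once the two are close, which lowers the complex and the transition state by a few kcal/mol against the separated molecules (basis-set superposition). Between B3LYP-D3(BJ)/def2-SVP and B3LYP-D3(BJ)/def2-TZVP this step's barrier moves by +3.5 kcal/mol: from 14.5 kcal/mol to 18.0 kcal/mol. Eight of ten of the 186 steps of its class computed alike show a move between +2.0 kcal/mol and +3.9 kcal/mol, with a median of +2.9 kcal/mol: this step lies inside that span. In eight of ten or more of these steps the class's median, added to the barrier at B3LYP-D3(BJ)/def2-SVP, gave the barrier at B3LYP-D3(BJ)/def2-TZVP to within 1.0 kcal/mol: on a next step of the class computed alike allow for that much. For this step too the sum came within the allowance: 17.4 kcal/mol, 0.6 kcal/mol from its barrier at B3LYP-D3(BJ)/def2-TZVP; with nothing added the two barriers lie 3.5 kcal/mol apart; this step is one of the 186 steps counted.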